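`Fc1cc(F)cc([C@H:5]2[CH2:2][CH:8]=[N:4]2)c1`

Read from the structures as drawn, a difluorophenyl group sits on C5 and on no other reacting atom: `Fc1cc(F)cc([C@H:5]2[CH2:2][CH:8]=[N:4]2)c1>>Fc1cc(F)cc(/[CH:5]=[N:4]\[CH:8]=[CH2:2])c1`. The step drawn here, read from left to right, is a four-electron ring opening of a 1-azetine.

The reactant, `Fc1cc(F)cc([C@H:5]2[CH2:2][CH:8]=[N:4]2)c1`, holds a four-membered ring of C5, C2, C8 and N4. C5 is the saturated ring carbon bonded to nitrogen: it bears one hydrogen and the difluorophenyl group, joins C2 on one side and N4 on the other, and is a stereocentre with its configuration drawn. C2 is a methylene carbon between C5 and C8, with two hydrogens and no other substituent. C8 bears one hydrogen and carries the double bond of the ring, C8-N4. N4 has no hydrogen and no substituent outside the ring. Neither fluorine stands on a reacting atom: each lies on a carbon of the phenyl ring meta to the carbon that holds C5, and the two fluorines are meta to each other. No atom carries a formal charge on either side of the arrow.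

The C2-C5 bond breaks, and this opens the four-membered ring. C2-C8 rises to a double bond, N4-C5 rises to a double bond, and C8-N4 drops to a single bond. The product, `[CH2:2]=[CH:8]/[N:4]=[CH:5]\c1cc(F)cc(F)c1`, is an open chain with a double bond on each side of N4. C2 is now a terminal methylene carbon, and C5 is not a stereocentre in this structure. The N4-C5 double bond is drawn with the difluorophenyl group and C8 on the same side.

On geometries from B3LYP-D3(BJ)/def2-SVP throughout: electronic energies in the gas phase, with barriers from the reactant at its lowest located minimum. From B3LYP/def2-SVP to B3LYP-D3(BJ)/def2-SVP this step's barrier goes from 35.4 kcal/mol to 34.7 kcal/mol: by -0.7 kcal/mol. Its class, 328 steps computed alike, has a median of -0.3 kcal/mol for that change, with eight of ten from -1.3 kcal/mol to +0.3 kcal/mol: this step lies inside that span. A small median move, -0.3 kcal/mol: on a next step of this class computed alike allow for 1.0 kcal/mol around the barrier at B3LYP/def2-SVP with the median added: so near the sum came to the barrier at B3LYP-D3(BJ)/def2-SVP in eight of ten or more of these steps. On this step itself 35.4 kcal/mol with the median added gives 35.1 kcal/mol, 0.4 kcal/mol from the 34.7 kcal/mol at B3LYP-D3(BJ)/def2-SVP: within that allowance.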